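Let us look at what sits on the reacting atoms, as drawn. The first reaction on our board is `C[Si](C)(C)[N:6]=[N+:3]=[N-:9].C/[CH:1]=[CH:7]\CC#N>>C[Si](C)(C)[N:6]1[N:3]=[N:9][C@H:7](CC#N)[C@@H:1]1C`, and the second is `Clc1ccc([N:6]=[N+:3]=[N-:9])cc1.C/[CH:1]=[CH:7]\CC#N>>C[C@H:1]1[N:6](c2ccc(Cl)cc2)[N:3]=[N:9][C@H:7]1CC#N`. In both we have an azide, with N6, N3 and N9 in a row, facing the same cis alkene. C1 carries a methyl group and C7 carries a cyanomethyl group. N9 is the bare end of the azide. N6 carries the one group that differs: trimethylsilyl in one member, 4-chlorophenyl in the other. Two bonds form, N6-C1 and N9-C7, the double bond between C1 and C7 drops to a single bond, as does that between N6 and N3, and the product is a ring of five atoms: N6, N3, N9, C7 and C1. The change therefore stands directly on an atom that gains a new bond.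

From these structures the forecaster reasoned that the aryl ring would stabilize the azide through conjugation. It reasoned that bending the azide toward the transition state would sacrifice part of that conjugation. The forecaster thought that trimethylsilyl azide would have no such conjugation to give up, so that less distortion would be needed. It argued that silicon would donate into N6 and make that nitrogen a better nucleophile toward C1. The forecaster expected the trimethylsilyl member to have the lower barrier, and it guessed how wide the gap would be.

We fix the footing for our energies here: unless something else is named, barriers are counted from the separated molecules and given in electronic energy, in the gas phase, at ωB97M-V/def2-TZVP//B3LYP-D3(BJ)/def2-SVP. The blind forecast that the trimethylsilyl member would have the lower barrier does not hold: the barrier in electronic energy above the separated molecules at ωB97M-V/def2-TZVP//B3LYP-D3(BJ)/def2-SVP in the gas phase for the 4-chlorophenyl member, 18.0 kcal/mol, is lower than that for the trimethylsilyl member, 21.6 kcal/mol. The blind forecast of 2.0 kcal/mol for the gap by which the trimethylsilyl member would lie below the other, both barriers taken in electronic energy above the separated molecules at ωB97M-V/def2-TZVP//B3LYP-D3(BJ)/def2-SVP in the gas phase, came out 5.6 kcal/mol too large. Going from trimethylsilyl to 4-chlorophenyl on N6, the barrier in electronic energy above the separated molecules at ωB97M-V/def2-TZVP//B3LYP-D3(BJ)/def2-SVP in the gas phase of the 4-chlorophenyl member lies 3.6 kcal/mol below that of the trimethylsilyl member.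

Now we take the two transition states, one beside the other. The group stands on N6. The bond to ask about next is N6-C1. N6-C1 at the transition state of the trimethylsilyl member, 2.11 Å, is shorter than that bond at the transition state of the 4-chlorophenyl member, 2.22 Å. What about the bond at the other end of the azide, N9-C7? N9-C7 at the transition state of the trimethylsilyl member, 2.09 Å, and that bond at the transition state of the 4-chlorophenyl member, 2.11 Å, are about the same. We now set the two distances of each member against each other. N6-C1 at the transition state of the trimethylsilyl member, 2.11 Å, and N9-C7, 2.09 Å, are about the same. N9-C7 at the transition state of the 4-chlorophenyl member, 2.11 Å, is shorter than N6-C1, 2.22 Å.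

We turn from distances to bond orders, and here bond orders are Wiberg bond orders in the IAO basis, at B3LYP-D3(BJ)/def2-SVP. How far have the two forming bonds come? The mean share of their change in bond order that the two forming bonds have made at the transition state of the trimethylsilyl member, 40%, is larger than that at the transition state of the 4-chlorophenyl member, 34%. How evenly do they move? The synchronicity at the transition state of the 4-chlorophenyl member, 0.90, is smaller than that at the transition state of the trimethylsilyl member, 0.98. As for the place of the saddle point along the path, the transition state is early in both members. Where does each step end? The reaction energy in electronic energy between the separate, relaxed molecules of the two sides at ωB97M-V/def2-TZVP//B3LYP-D3(BJ)/def2-SVP in the gas phase for the 4-chlorophenyl member, -32.5 kcal/mol, is lower than that for the trimethylsilyl member, -26.4 kcal/mol. One further pair of barriers belongs on the board. The barrier in electronic energy above the separated molecules at B3LYP-D3(BJ)/def2-SVP in the gas phase for the 4-chlorophenyl member, 11.6 kcal/mol, is lower than that for the trimethylsilyl member, 14.9 kcal/mol.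

Does the N6-C1 distance at the transition state go along with the barrier in this pair?

In this pair the lower barrier in electronic energy above the separated molecules at ωB97M-V/def2-TZVP//B3LYP-D3(BJ)/def2-SVP in the gas phase goes with the longer N6-C1 distance at the transition state.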